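In `COC[N:6]=[N+:8]=[N-:1].Fc1cccc([C:4]#[CH:9])c1>>COC[n:6]1[n:8][n:1][cH:9][c:4]1-c1cccc(F)c1` two bonds have to be made, N6-C4 and N1-C9. N6-C4 forms between the substituted end of the azide `COC[N:6]=[N+:8]=[N-:1]` and the aryl-bearing carbon of the alkyne `[CH:9]#[C:4]c1cccc(F)c1`. N1-C9 forms between the terminal nitrogen of the same azide and the alkyne carbon that bears hydrogen. No bond is drawn as breaking. N6, N8 and N1 stay linked as a chain, C4 and C9 stay linked to each other, and the two new bonds close these two fragments into a ring of five atoms, N6, N8, N1, C9 and C4, as drawn in `COC[n:6]1[n:8][n:1][cH:9][c:4]1-c1cccc(F)c1`. N6-N8 and N8-N1 are drawn as double bonds in the azide and C4-C9 as a triple bond in the alkyne; in the product all three are ring bonds. C4 keeps the fluorophenyl ring and C9 keeps its hydrogen. In the product the aryl group therefore stands on the ring carbon bonded to N6.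

All four members of the series share this alkyne and this pattern of new bonds. What varies is the group on N6. That group is attached directly to a reacting atom, and it stands at the opposite end of the chain from N1, the other nitrogen that takes up a new bond. The methoxymethyl member has been drawn above; the methyl member starts from `C[N:6]=[N+:8]=[N-:1]`, the allyl member from `C=CC[N:6]=[N+:8]=[N-:1]` and the vinyl member from `C=C[N:6]=[N+:8]=[N-:1]`. In three of them the atom on N6 is a saturated carbon. In the methoxymethyl member this carbon bears an oxygen, in the methyl member three hydrogens, and in the allyl member a second carbon that begins a carbon-carbon double bond. In the vinyl member the atom on N6 is itself a carbon of such a double bond. Counted outward from N6, the methoxymethyl oxygen and the start of the allyl double bond both lie at the second atom of the group, the vinyl double bond starts at the first atom, and the methyl group has neither oxygen nor double bond. The members can thus be sorted two ways: saturated groups against groups with a double bond, or by the place of that double bond.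

How high is the climb to the transition state, and how does it vary with the group on N6? For the energies that come next, the setting, unless another is named: electronic energy, ωB97M-V/def2-TZVP//B3LYP-D3(BJ)/def2-SVP, the gas phase, with a barrier measured from the separated molecules. The two members with saturated groups come first, and here the barrier in electronic energy above the separated molecules at ωB97M-V/def2-TZVP//B3LYP-D3(BJ)/def2-SVP in the gas phase for the methoxymethyl member, 17.7 kcal/mol, is lower than that for the methyl member, 18.8 kcal/mol. The two members whose groups contain a double bond come next: the barrier in electronic energy above the separated molecules at ωB97M-V/def2-TZVP//B3LYP-D3(BJ)/def2-SVP in the gas phase for the allyl member, 18.1 kcal/mol, is lower than that for the vinyl member, 19.9 kcal/mol. Across all four, the calculation gives a range of 2.2 kcal/mol between the lowest and the highest value of the barrier in electronic energy above the separated molecules at ωB97M-V/def2-TZVP//B3LYP-D3(BJ)/def2-SVP in the gas phase in the series. Beside it stands a range of 1.6 kcal/mol between the lowest and the highest value of the barrier in electronic energy above the separated molecules at B3LYP-D3(BJ)/def2-SVP in the gas phase in the series.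

Which other quantity changes from member to member along with the barrier? The reaction energy is the obvious one to ask about. All four products contain the same ring of five atoms with the fluorophenyl group on C4, and they differ in the drawing only by the group on N6. The four products stand in rising order of the reaction energy in electronic energy between the separate, relaxed molecules of the two sides at ωB97M-V/def2-TZVP//B3LYP-D3(BJ)/def2-SVP in the gas phase: the allyl member, -75.1 kcal/mol, and the methoxymethyl member, -74.9 kcal/mol, and the methyl member, -74.5 kcal/mol, about the same; the vinyl member, -70.8 kcal/mol.

Now the transition states themselves. Where on the path do they stand, and does the new bond at N6, the atom that carries the group, differ from the new bond at the opposite end of the chain? The bond orders are of Wiberg's kind, in the IAO basis, at B3LYP-D3(BJ)/def2-SVP. In the calculation, the transition state is early in all four members. The distances come next. For the three members with a saturated carbon on N6, the optimised structures have lengths of 2.24 Å for N6-C4 and 2.12 Å for N1-C9 at the transition state of the methoxymethyl member, lengths of 2.24 Å for N6-C4 and 2.13 Å for N1-C9 at the transition state of the methyl member and lengths of 2.22 Å for N6-C4 and 2.13 Å for N1-C9 at the transition state of the allyl member. The vinyl group on N6 gives lengths of 2.27 Å for N6-C4 and 2.10 Å for N1-C9 at the transition state of the vinyl member.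

Distances between different pairs of atoms are one measure; bond order is a second. For the methoxymethyl group, N6-C4 has made 20% of its change in bond order at the transition state of the methoxymethyl member, and N1-C9 has made 24% of its change in bond order. On this measure, N1-C9 and N6-C4 are about equally far along at the transition state of the methoxymethyl member. The same question can be put to the two other members with a saturated carbon on N6: at the transition state of the methyl member, N1-C9 and N6-C4 are about equally far along, and at the transition state of the allyl member, N1-C9 and N6-C4 are about equally far along. The vinyl member remains, with its double bond attached directly to N6. N6-C4 has made 19% of its change in bond order at the transition state of the vinyl member, and N1-C9 has made 25% of its change in bond order.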